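In the reaction `C[CH2:6][CH:4](COC(N)(N)O)[OH:7]>>NC(N)(O)OC[CH:4]=[O:7].C[CH3:6]`, the carbon C4 of the alcohol bears a hydroxyl group, an ethyl group, one hydrogen and a methylene group. This step is classed by the bonds that change in it: a carbon-hydrogen bond forms, a carbon-carbon bond breaks, a hydrogen-oxygen bond breaks and a carbon-oxygen single bond becomes a double bond; the other members are steps that start from one molecule, taken from two public data sets and computed anew, that share this pattern. For the class it counts which bonds change and which of them share an atom, nothing else in the molecule; no member has more than 10 non-hydrogen atoms. The reactant is a single open-chain molecule, neutral as drawn, with single bonds throughout. The hydroxyl group on C4 consists of O7 and H7. The ethyl group is attached to C4 through its methylene carbon C6, which carries two hydrogens and a methyl group. The methylene group on the other side of C4 leads to an ether oxygen, and that oxygen is bonded to a carbon bearing two amino groups and a second hydroxyl group. C6 and O7 are both bonded directly to C4, so the reacting atoms run H7, O7, C4, C6 in an open chain. At the transition state, these four atoms form a ring of four atoms. The O7-H7 bond breaks, and H7 passes to C6, where the C6-H7 bond forms. The C4-C6 bond breaks, which separates the ethyl group from C4. The C4-O7 bond rises to a double bond. One molecule gives two: `NC(N)(O)OC[CH:4]=[O:7]`, in which C4 and O7 now make up an aldehyde group, and ethane, `C[CH3:6]`, in which C6 now bears three hydrogens. Measured from the minimum at the reactant end of the path, the two barriers share one level, B3LYP-D3(BJ)/def2-SVP in the gas phase, which also gave geometries and harmonic frequencies; in this class one molecule passes through the saddle point. Vibrations keep half a quantum each even at absolute zero: the zero-point energy; its change on the way to the saddle point goes into the barrier. The electronic barrier of this step, 85.8 kcal/mol, becomes 80.8 kcal/mol with zero-point energy: the correction amounts to -5.0 kcal/mol. In the 191 steps counted for this class the median correction is -4.9 kcal/mol, four in five from -5.7 kcal/mol to -3.9 kcal/mol; this step's correction lies inside that range. Taking 4.9 kcal/mol off the electronic barrier of each of these steps gave the one with zero-point energy to within 1.0 kcal/mol in at least four cases in five: the margin to keep. For this step the median correction gives 80.9 kcal/mol, the computed barrier 80.8 kcal/mol: a gap of 0.1 kcal/mol, inside the margin.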